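Student: When the formamide oxygen of this alkyne goes for the triple bond, where along the path does each bond change, and how high is the climb?

Start with what is drawn. The reactant is `[O:7]=[CH:4][NH:9][CH2:5][CH2:10][C:3]#[CH:1]`. O7 is the carbonyl oxygen on C4, and C4 carries N9. N9 is bonded to the methylene C5, C5 to the methylene C10, and C10 to C3, the inner carbon of the alkyne. C1 is the terminal alkyne carbon and bears a hydrogen. The product is `[O+:7]([C:3]1=[CH:1][CH2:10]1)=[CH:4][NH:9][CH2-:5]`. Three bonds change as drawn. O7-C3 forms, which puts a formal positive charge on the oxygen. C10-C1 forms, so C1, C3 and C10 make a three-membered ring with a double bond inside it. C5-C10 breaks, and C5 is left as a methylene end with a formal negative charge next to N9. The reacting atoms form a ring of seven atoms at the transition state.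

What would one expect from these drawings alone? The forecaster reasoned, mistakenly, that nothing in the product steadies the two charges; in fact the product is an azomethine ylide, in which conjugation delocalises them. It reasoned that separating charge and building the small ring should place the product high above the reactant, so the transition state should be late and the barrier should be very high. For the sequence, the forecaster thought that the attack of O7 on C3 would start things. The forecaster pictured C1 then bonding to C10, and it thought that C10 would release C5 only once the small ring was essentially made. The forecaster concluded that C10-C1 would change before C5-C10. Because attack and ring closure seemed spread out, the forecaster expected two stages over a single transition state.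

Now follow the path. Two conventions are needed: what follows is electronic energy at B3LYP-D3(BJ)/def2-SVP in the gas phase wherever nothing else is named, with each barrier counted from the minimum at the reactant end of the path, and bond orders are Wiberg bond orders in the IAO basis.

Look at the oxygen and its distance to C3, with the two carbon-carbon bonds beside it for comparison: 27% into the stretch of the path in which the bonds change, the electronic energy at B3LYP-D3(BJ)/def2-SVP in the gas phase stands at 62.0 kcal/mol above the minimum at the reactant end of the path; C10-C1 is 2.51 Å long (bond order 0.02), O7-C3 is 1.61 Å long (0.56), C5-C10 is 1.74 Å long (0.94).

As for the oxygen bond and the ring closure, along the path O7-C3 changes before C10-C1. The bond that must be given up stands likewise: along the path O7-C3 changes before C5-C10.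

Next, watch the two bonds at C10, the one to C5 and the one to C1, close to the top of the profile: 76% into the stretch of the path in which the bonds change, the electronic energy at B3LYP-D3(BJ)/def2-SVP in the gas phase stands at 115.3 kcal/mol above the minimum at the reactant end of the path; C10-C1 is 2.05 Å long (bond order 0.50), O7-C3 is 1.38 Å long (0.95), C5-C10 is 2.48 Å long (0.23). So the guess that C10 would release C5 only once the small ring was essentially made does not hold.

Where is the transition state? The calculation finds that the transition state comes at 77% of the stretch of the path in which the bonds change. On its position, the blind forecast that the transition state would be late holds: judged by how far the bond changes have come, the transition state is late.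

On the sequence of the two bonds at C10, the forecast that C10-C1 would change before C5-C10 along the path has the numbers leaning against it: they put C5-C10 ahead, though not by enough on every measure for a firm call.

On the shape of the path, the forecast that the path would run in two stages does not hold: along the path the bonds change in one stage.

That leaves the height of the climb. The calculation gives a 115.4 kcal/mol barrier in electronic energy above the minimum at the reactant end of the path at B3LYP-D3(BJ)/def2-SVP in the gas phase. With the energy taken again on the same geometry, it gives a 123.9 kcal/mol barrier in electronic energy above the minimum at the reactant end of the path at ωB97M-V/def2-TZVP//B3LYP-D3(BJ)/def2-SVP in the gas phase. On that count, the blind forecast of 95.0 kcal/mol for the barrier in electronic energy above the minimum at the reactant end of the path at B3LYP-D3(BJ)/def2-SVP in the gas phase came out 20.4 kcal/mol too low.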